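Notes to self on the ring closure of `[CH2:3]=[CH:5]/[CH:9]=[CH:7]/COC/[CH:6]=[CH:2]/OC(F)(F)F` to `FC(F)(F)O[C@H]1CC=C[C@H]2COC[C@H]12`, trans-shaped transition state.

On seeing the structures, the forecaster thought of a cycloaddition within one molecule. The four-carbon unit C7, C9, C5, C3 sits at one end of the chain, and the double bond C2-C6 sits at the other. C2 carries the trifluoromethoxy group. A methylene, an ether oxygen and a second methylene link C6 to C7. As drawn, C3-C2 forms and C7-C6 forms, which gives a six-membered carbocycle fused to a five-membered oxygen ring in the product.

The forecaster reasoned that the trifluoromethyl group would pull on the lone pairs of the oxygen on C2. It thought the electronic demand of the two reacting parts should therefore be close to balanced. No pronounced polarization was expected to make the two new bonds unequal. The forecaster argued that the tether should do that job. C7-C6 joins the two ends tied by the short chain, and the forecaster expected that contact to be the tighter one. C3-C2 was expected to be the longer contact at the saddle point. The forecaster pictured the trans fusion as forcing the tether into an extended arrangement, and it thought the four-carbon unit could not lie flat over the double bond. It reasoned that this path should cost more than a cycloaddition of similar untethered partners, and that the lost freedom of the chain would add to the free energy. For the look of the saddle point, the forecaster guessed a position roughly midway in bond development.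

Now the calculation, starting with geometry. The path runs in one stage, and the saddle point has a single imaginary frequency of 492i cm-1. The optimised structure has C3-C2 at 2.31 Å at the transition state. The forecast of 2.35 Å for C3-C2 was 0.04 Å too long, which counts as a hit. Next to it stands C7-C6 at 2.17 Å. For this tethered contact, the forecast of 2.15 Å for C7-C6 was 0.02 Å too short, which counts as a hit. For reference, the finished bonds are C3-C2 at 1.54 Å at the product end of the path and C7-C6 at 1.54 Å.

Convention for what comes next: the charges are IAO charges and the bond orders are of Wiberg's kind, in the IAO basis, at B3LYP-D3(BJ)/def2-SVP. In bond-order terms, the bond order of C3-C2 at the transition state, 0.34, and that of C7-C6, 0.35, are about the same. The old double bonds appear as C3-C5 with a bond order of 1.54 at the transition state, C9-C7 with a bond order of 1.47 and C2-C6 with a bond order of 1.48. The bond in the middle of the four-carbon unit is C5-C9 with a bond order of 1.37. I also want to keep a synchronicity of 0.96 at the transition state. Charges on the oxygen-bearing carbon: a charge of 0.05 e on C2 at the reactant end of the path, then a charge of 0.03 e on C2 at the transition state. How far along is all this? C3-C2 has covered 34% of the way to its product bond order, and C7-C6 has covered 37% of the way to its product bond order. The two forming bonds have made 35% of their change in bond order on average. On the position of the saddle point, the blind forecast that the transition state would be central does not hold: the transition state is early.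

Energies. A note on conventions, said once: what follows is free energy (harmonic, 1 M) at ωB97M-V/def2-TZVP on geometries from B3LYP-D3(BJ)/def2-SVP in the gas phase wherever nothing else is named, with each barrier counted from the reactant at its lowest located minimum. The product side comes with a reaction energy in free energy (harmonic, 1 M) between the separate, relaxed molecules of the two sides at ωB97M-V/def2-TZVP//B3LYP-D3(BJ)/def2-SVP in the gas phase that comes to -30.7 kcal/mol. A check on the medium: going from the gas phase to the SMD (solvation model based on density) continuum model of toluene at B3LYP-D3(BJ)/def2-SVP, in electronic energy, moves the barrier, counted from the reactant at its lowest located minimum, by 0.2 kcal/mol, which counts as about the same. In the polar medium, going from the gas phase to the SMD (solvation model based on density) continuum model of acetonitrile at B3LYP-D3(BJ)/def2-SVP, in electronic energy, moves the barrier, counted from the reactant at its lowest located minimum, by 0.7 kcal/mol, which counts as about the same. Across the functionals and basis sets, the barrier in free energy (harmonic, 1 M) above the reactant at its lowest located minimum in the gas phase, always with the saddle point and the minima on both sides as optimised at B3LYP-D3(BJ)/def2-SVP, comes to 33.0 kcal/mol at B3LYP-D3(BJ)/def2-SVP, 35.6 kcal/mol at B3LYP-D3(BJ)/def2-TZVP, 34.7 kcal/mol at M06-2X/6-31G(d), 37.6 kcal/mol at M06-2X/def2-TZVP and 37.6 kcal/mol at ωB97M-V/def2-TZVP. As for the height of the climb, the blind forecast of 30.0 kcal/mol for the barrier in free energy (harmonic, 1 M) above the reactant at its lowest located minimum at ωB97M-V/def2-TZVP//B3LYP-D3(BJ)/def2-SVP in the gas phase was 7.6 kcal/mol too low.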